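`C[Si-:2](C)[S@H+:3]C1(C2CC2)CC1>>C[SiH:2](C)[S:3]C1(C2CC2)CC1`

`C[Si-:2](C)[S@H+:3]C1(c2ccccc2Cl)CC1>>C[SiH:2](C)[S:3]C1(c2ccccc2Cl)CC1`

Read from left to right, both reactions drawn here are of one class: each is a shift of a hydrogen from sulfur to silicon in the Lewis adduct of a silylene with a single thiol molecule, the second half of the insertion into the S-H bond, computed in the gas phase.

What stays the same in both reactions is the reacting core. In the cyclopropyl member and in the 2-chlorophenyl member alike, the reactant has a silicon atom, Si2, that carries two methyl groups and a formal negative charge. Si2 is bonded to the sulfur atom S3, which carries a formal positive charge and the hydrogen H3. The third bond of S3 goes to a carbon atom of a three-membered ring. In each reaction the Si2-H3 bond forms and the S3-H3 bond breaks; Si2 and S3 stay joined, drawn with a single line on both sides. The group that is changed stands on that ring carbon, which also bears the two methylene carbons of the ring. It is a cyclopropyl group in the cyclopropyl member and a 2-chlorophenyl group, with chlorine on the phenyl carbon beside the point of attachment, in the 2-chlorophenyl member. The ring carbon carries no label and neither gains nor loses a bond; as the direct neighbour of S3, it places the changed group next to the reacting atoms. Each product is neutral as drawn: Si2 bears two methyl groups, the former H3 and S3, and S3 has two bonds, one to Si2 and one to the ring carbon.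

Two barriers that lie 1.0 kcal/mol or less apart count as too close to call; the numbers compared are electronic energies at B3LYP-D3(BJ)/def2-SVP; each structure is the one optimised in the gas phase, with the solvent model added by a single-point calculation; for either member a barrier is the height above the reactant at its lowest located minimum.

In the gas phase the calculation gives 10.9 kcal/mol for the cyclopropyl member and 12.1 kcal/mol for the 2-chlorophenyl member, a gap of 1.2 kcal/mol with the cyclopropyl member as the lower.

The cyclopropyl member comes to a barrier of 12.5 kcal/mol in a conductor-like polarizable continuum model of toluene, the 2-chlorophenyl member to one of 13.3 kcal/mol: the two lie 0.8 kcal/mol apart, too close to call.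

The barriers move by +1.6 kcal/mol for the cyclopropyl member and by +1.2 kcal/mol for the 2-chlorophenyl member between the gas phase and the conductor-like model of toluene; with its sign, as the 2-chlorophenyl member's barrier less the cyclopropyl member's, the gap reads +1.2 kcal/mol and then +0.8 kcal/mol: a move of 0.4 kcal/mol.

Taking the counted pairs of the class together, 157 pairs of 136 reactions, the same change of medium moves a barrier by 2.1 kcal/mol in the median and a pair's gap by 0.2 kcal/mol, sizes without sign; eight of ten gaps move by 0.4 kcal/mol or less; of the 58 pairs whose gap is called in the gas phase, the order in the conductor-like model of toluene is the same in 50, the reverse in none and too close to call in 8; this pair is one of those counted.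

If a further pair of this class is in question, what the gap is in the gas phase serves as the estimate in the conductor-like model of toluene, and eight of ten stay within 0.4 kcal/mol of that; the barriers themselves move at least twice as far: 2.1 kcal/mol in the median against 0.2 kcal/mol; the 0.4 kcal/mol comes from the spread of the gaps' moves and says nothing of the error of the continuum model.

This pair's own move of the gap, 0.4 kcal/mol, lies within the 0.4 kcal/mol that covers eight cases of ten; the cyclopropyl member has the lower barrier in the gas phase; in the conductor-like model of toluene the two are too close to call.

How often such an estimate holds was counted on some computed cases of the class; for further cases it may hold less often.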